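The forecaster could see the drawn structures, the list of bonds that change, and the setting of the calculation. It could see no length, no bond order, no charge and no energy.

The drawings are plain enough. The reactants are the methyl-substituted epoxide `C[C@@H:2]1O[CH2:4]1` and the peroxide `O[OH:8]`. The product is a single open-chain molecule, `C[CH2:2]O[CH2:4][O:8]O`. In the epoxide, C2 and C4 are the two ring carbons, each bonded to the ring oxygen, and C2 bears the methyl group. Between reactant and product, the ring bond C2-C4 breaks and the bond O8-H8 of the peroxide breaks. In their place C2-H8 forms and C4-O8 forms. The ring oxygen keeps both its carbons, so in the product it sits between C2 and C4 as an ether oxygen. The four reacting atoms make up a ring of four atoms at the transition state.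

From these drawings the forecaster reasoned as follows. It pictured a polarised four-centre rearrangement. The forecaster thought that the ring oxygen next to C4 could support positive character at that carbon as the ring bond stretched. It reasoned that the electron pair of that bond would drift toward C2, so that C2 would take up H8 as a proton. C4 was expected to turn electrophilic and to be captured by O8. On the height of the barrier, the forecaster argued that cleaving a carbon-carbon single bond while handing a proton to carbon in a tight four-membered arrangement should be very costly. On the geometry, the forecaster expected the proton to sit roughly equally between O8 and C2. It expected the new carbon-oxygen contact to be long at that point, since C4 would only become electrophilic as the ring bond lengthened. With the breaking advanced and the carbon-oxygen bond incomplete, the forecaster judged that the transition state would be central.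

Bond orders (Wiberg, IAO basis) and IAO charges are ours, at B3LYP-D3(BJ)/def2-SVP on the geometries of the RGD1 data set. The saddle point and the energies are that set's own: electronic energies at B3LYP-D3/TZVP in the gas phase, each side as the set optimised it, each molecule on its own. The set assigned the saddle point to this reaction with a trained classifier, and it reports no path followed from it at a DFT level.

The geometry of the saddle point comes next, and the calculation gives C2-H8 at 1.30 Å and C4-O8 at 2.32 Å and O8-H8 at 1.34 Å and C2-C4 at 1.93 Å at the transition state. For the two new bonds, the bond orders say how much is there: the bond order of C4-O8 at the transition state, 0.32, is smaller than that of C2-H8, 0.52. For the two old bonds: the bond order of O8-H8 at the transition state, 0.31, and that of C2-C4, 0.31, are about the same. Expressed as shares of the whole change, C2-H8 stands at 55% of its change in bond order at the transition state, and C4-O8 stands at 33% of its change in bond order. For the pair that breaks, O8-H8 stands at 64% of its change in bond order, and C2-C4 stands at 68% of its change in bond order. Across the whole four-membered ring, the four forming and breaking bonds have made 55% of their change in bond order on average.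

The charges speak to the question of polarisation. On the carbon side the calculation gives 0.14 e on C4 and -0.08 e on C2. On the peroxide side it gives -0.44 e on O8 and 0.25 e on H8.

Now the energies. The calculation gives a barrier above the separate reactants that comes to 64.5 kcal/mol. For the balance between the two sides it gives a reaction energy of -27.0 kcal/mol. The way back has a 91.5 kcal/mol reverse barrier above the product.

That leaves the four items one by one. On the bond from carbon to hydrogen: the blind forecast of 1.35 Å for C2-H8 at the transition state came out 0.05 Å too long, which counts as a hit. On the carbon-oxygen contact: the forecast of 2.00 Å for C4-O8 came out 0.32 Å too short. On the place of the saddle point between the two sides: the blind forecast that the transition state would be central holds: the saddle point is central. On the energy: the blind forecast of 52.0 kcal/mol for the barrier came out 12.5 kcal/mol too low.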